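Let us put the step on the board: `C1CC[S:6]CC1.C=CC[CH2:7][Cl:5]>>C=CC[CH2:7][S+:6]1CCCCC1.[Cl-:5]`. On the left, the sulfide is a six-membered ring with a single sulfur. S6 has two ring methylene carbons as its neighbours. C7 carries Cl5 and two hydrogens, and the chain beyond C7 runs through a further methylene group to a carbon-carbon double bond at its end. On the right, S6 bears a positive formal charge and three carbons, and Cl5 stands alone as a chloride ion. S6-C7 forms and C7-Cl5 breaks. As drawn, from left to right, this step is a bimolecular alkylation of a sulfide by an alkyl halide to a sulfonium salt.

Now, what do we mean by the barrier of this step? We have one saddle point, and we can quote several numbers for it. Which kind of energy do we take? From which starting point do we count?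

We begin here: what follows is electronic energy at ωB97M-V/def2-TZVP on geometries from B3LYP-D3(BJ)/ma-def2-SVP (with p functions on hydrogen) in a conductor-like polarizable continuum model of acetonitrile wherever nothing else is named, with each barrier counted from the separated molecules; the geometries were optimised in that medium too. The saddle point of this step carries a barrier of 22.1 kcal/mol in electronic energy above the separated molecules at ωB97M-V/def2-TZVP//B3LYP-D3(BJ)/ma-def2-SVP (with p functions on hydrogen) in a conductor-like polarizable continuum model of acetonitrile.

Let us walk through the kinds of energy. Zero-point energy is the energy of vibration that a molecule retains even in its lowest vibrational state. That term takes us to a barrier of 21.9 kcal/mol in electronic energy with zero-point energy above the separated molecules at ωB97M-V/def2-TZVP//B3LYP-D3(BJ)/ma-def2-SVP (with p functions on hydrogen) in a conductor-like polarizable continuum model of acetonitrile. Enthalpy is the next kind, and here we write down a barrier of 22.3 kcal/mol in enthalpy above the separated molecules at ωB97M-V/def2-TZVP//B3LYP-D3(BJ)/ma-def2-SVP (with p functions on hydrogen) in a conductor-like polarizable continuum model of acetonitrile. Free energy comes next, with a barrier of 32.5 kcal/mol in free energy (harmonic, 1 atm) above the separated molecules at ωB97M-V/def2-TZVP//B3LYP-D3(BJ)/ma-def2-SVP (with p functions on hydrogen) in a conductor-like polarizable continuum model of acetonitrile. The treatment of the low modes brings us to a barrier of 34.2 kcal/mol in free energy (low modes after Grimme, 1 atm) above the separated molecules at ωB97M-V/def2-TZVP//B3LYP-D3(BJ)/ma-def2-SVP (with p functions on hydrogen) in a conductor-like polarizable continuum model of acetonitrile. The standard state is the last setting we change. For the harmonic treatment we now have a barrier of 30.7 kcal/mol in free energy (harmonic, 1 M) above the separated molecules at ωB97M-V/def2-TZVP//B3LYP-D3(BJ)/ma-def2-SVP (with p functions on hydrogen) in a conductor-like polarizable continuum model of acetonitrile. With the low modes treated as before, we have a barrier of 32.3 kcal/mol in free energy (low modes after Grimme, 1 M) above the separated molecules at ωB97M-V/def2-TZVP//B3LYP-D3(BJ)/ma-def2-SVP (with p functions on hydrogen) in a conductor-like polarizable continuum model of acetonitrile.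

Now the starting point of the count. Up to here we have stood on the separated molecules. The two partners also form a complex, and that minimum is a starting point of its own. On this footing the saddle point carries a barrier of 24.7 kcal/mol in electronic energy above the complex of the two partners at ωB97M-V/def2-TZVP//B3LYP-D3(BJ)/ma-def2-SVP (with p functions on hydrogen) in a conductor-like polarizable continuum model of acetonitrile. For free energy we write a barrier of 25.2 kcal/mol in free energy (harmonic, 1 atm) above the complex of the two partners at ωB97M-V/def2-TZVP//B3LYP-D3(BJ)/ma-def2-SVP (with p functions on hydrogen) in a conductor-like polarizable continuum model of acetonitrile. The treatment of the low modes gives a barrier of 24.5 kcal/mol in free energy (low modes after Grimme, 1 atm) above the complex of the two partners at ωB97M-V/def2-TZVP//B3LYP-D3(BJ)/ma-def2-SVP (with p functions on hydrogen) in a conductor-like polarizable continuum model of acetonitrile.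

How far apart do the two starting points lie? Counted from the complex of the two partners the barrier in electronic energy at B3LYP-D3(BJ)/ma-def2-SVP (with p functions on hydrogen) in a conductor-like polarizable continuum model of acetonitrile is 3.6 kcal/mol higher than counted from the separated molecules. One caution: in a basis of this size each partner borrows the other's basis functions once the two are close, which lowers the complex and the transition state by a few kcal/mol against the separated molecules (basis-set superposition).

Where does the step lead? The step has a reaction energy in electronic energy between the minima at the two ends of the path at B3LYP-D3(BJ)/ma-def2-SVP (with p functions on hydrogen) in a conductor-like polarizable continuum model of acetonitrile that comes to -9.8 kcal/mol. It also has a reaction energy in electronic energy between the minima at the two ends of the path at ωB97M-V/def2-TZVP//B3LYP-D3(BJ)/ma-def2-SVP (with p functions on hydrogen) in a conductor-like polarizable continuum model of acetonitrile that comes to -5.4 kcal/mol.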